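The reactant end of the path holds two partners, `COCc1cccc([C:8]#[N+:9][S-:6])c1` and `Cl[C:5]#[CH:2]`. In the aryl partner, a benzene ring carries a methoxymethyl group and, in the meta position, a chain of three atoms. C8 is joined to the ring and triple-bonded to N9, N9 bears the formal positive charge, and S6 at the end of the chain bears the formal negative charge. In the chlorine-bearing partner, C5 and C2 are joined by a triple bond; C5 carries the chlorine and C2 carries the hydrogen. The reaction as drawn is `COCc1cccc([C:8]#[N+:9][S-:6])c1.Cl[C:5]#[CH:2]>>COCc1cccc(-[c:8]2[n:9][s:6][c:5](Cl)[cH:2]2)c1`.

As drawn, from left to right, this step is a 1,3-dipolar cycloaddition of a nitrile sulfide to an alkyne.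

Two bonds form, C8-C2 and S6-C5. C8 and S6 are the two ends of the chain, and C2 and C5 are the two ends of the triple bond, so each end of the one partner meets an end of the other. On the right of the reaction, C8, N9, S6, C5 and C2 make up a five-membered ring. N9 takes part in neither new bond: it stands between C8 and S6 on both sides of the reaction. The chlorine stays on C5, the hydrogen on C2 and the aryl ring on C8. C8-N9 and C2-C5, triple bonds on the left, are ring bonds on the right.

From here on, energies are given in electronic energy at B3LYP-D3(BJ)/def2-SVP in the gas phase, unless something else is named, and a barrier is counted from the complex of the two partners. Likewise, by bond order is meant the Wiberg bond order in the IAO basis. Two new bonds have to be made between these four carbon and sulfur atoms, and the path passes a saddle point on the way. Where does the transition state lie? The transition state comes at 22% of the stretch of the path in which the bonds change. Judged by how far the bond changes have come, the transition state is early. The path has a single stage.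

How high is that transition state? The calculation gives a barrier of 14.2 kcal/mol in electronic energy above the complex of the two partners at B3LYP-D3(BJ)/def2-SVP in the gas phase. Beside it stands a barrier of 16.7 kcal/mol in electronic energy above the complex of the two partners at ωB97M-V/def2-TZVP//B3LYP-D3(BJ)/def2-SVP in the gas phase.

Where do C8 and C2, and S6 and C5, stand on the product side of the transition state? 25% into the stretch of the path in which the bonds change, the electronic energy at B3LYP-D3(BJ)/def2-SVP in the gas phase stands at 14.0 kcal/mol above the complex of the two partners; C8-C2 is 2.27 Å long (bond order 0.27), S6-C5 is 2.73 Å long (0.24).

How long are C8-C2 and S6-C5 where that stretch closes? 100% into that stretch the energy stands at -67.8 kcal/mol; C8-C2 is 1.48 Å long (bond order 1.18), S6-C5 is 1.87 Å long (1.08). At 100% of that stretch the path is not yet at its end: the energy there lies 10.4 kcal/mol above the minimum at the product end of the path. The step has a -78.2 kcal/mol reaction energy in electronic energy between the minima at the two ends of the path at B3LYP-D3(BJ)/def2-SVP in the gas phase. With the geometries unchanged, a better level, ωB97M-V/def2-TZVP, gives this step a reaction energy of -86.0 kcal/mol.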